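Student: What happens to the ring when this molecule gives up carbon monoxide, and how high is the climb?

Tutor: Let us begin with the drawing, `COC[C:5]1=[C:3](C(C)(C)C)[O:8][C:10](=[O:2])[C:7]1=[O:1]`. The ring has five atoms. Going round it we meet C5, C3, O8, C10 and C7. C3 carries a tert-butyl group and is joined to the ring oxygen O8. C5 carries a methoxymethyl group and is joined to C3 by the ring double bond. C10 and C7 sit side by side, each with a carbonyl oxygen: O2 on C10 and O1 on C7. The step as drawn is `COC[C:5]1=[C:3](C(C)(C)C)[O:8][C:10](=[O:2])[C:7]1=[O:1]>>COC[C:5]([C:3](C(C)(C)C)=[O:8])=[C:7]=[O:1].[C-:10]#[O+:2]`. As drawn, from left to right, this step is a loss of carbon monoxide from a furan-2,3-dione to an alpha-oxoketene.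

Two bonds break, O8-C10 and C10-C7. Both belong to C10, so C10 leaves with O2 as carbon monoxide. O8-C3 rises to a double bond, C7-C5 rises to a double bond, C10-O2 rises to a triple bond, and C5-C3 drops to a single bond.

From the structures one would expect C10-C7 to stretch first, since a bond between two adjacent carbonyl carbons should be weak. O8-C10 should be reinforced by the lone pairs of O8, so it would give way later. The forecaster expected the two breakings to come apart into two stages. The forecaster pictured a central transition state. The forecaster argued that the weak bond between the carbonyl carbons and the conjugated product would hold the barrier down.

Now to the calculation. Energies are given in electronic energy at B3LYP-D3(BJ)/def2-SVP in the gas phase, unless something else is named, and a barrier is counted from the minimum at the reactant end of the path. Bond orders are Wiberg bond orders in the IAO basis.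

Watch the two bonds at C10, O8-C10 and C10-C7, as we walk the path from the reactant end. At 26% of the stretch of the path in which the bonds change the electronic energy at B3LYP-D3(BJ)/def2-SVP in the gas phase is 26.3 kcal/mol above the minimum at the reactant end of the path, with O8-C10 at 1.82 Å (bond order 0.49), C10-C7 at 1.81 Å (0.66).

Where does the transition state lie? The transition state comes at 54% of the stretch of the path in which the bonds change. On its place in the reaction, the blind forecast that the transition state would be central does not hold: the two breaking bonds have made 73% of their change in bond order at the transition state, on average: by that measure (under 40% early, over 60% late) it is late; where it lies on the way, in per cent of the stretch, is another measure.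

How high does it stand? The calculation gives a 33.9 kcal/mol barrier in electronic energy above the minimum at the reactant end of the path at ωB97M-V/def2-TZVP//B3LYP-D3(BJ)/def2-SVP in the gas phase. Beside that stands a 34.4 kcal/mol barrier in electronic energy above the minimum at the reactant end of the path at B3LYP-D3(BJ)/def2-SVP in the gas phase. The blind forecast of 30.0 kcal/mol for the barrier in electronic energy above the minimum at the reactant end of the path at B3LYP-D3(BJ)/def2-SVP in the gas phase was 4.4 kcal/mol too low.

And the sequence at C10? The blind forecast that C10-C7 would change before O8-C10 along the path has the numbers leaning against it: the bond orders early on the path put O8-C10 ahead, though not by enough on every measure for a firm call. Regarding the shape of the path, the forecast that the path would run in two stages does not hold: the path has a single stage.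

Look once more at O8-C10 and C10-C7, now on the far side of the transition state. At 98% of the stretch of the path in which the bonds change the electronic energy at B3LYP-D3(BJ)/def2-SVP in the gas phase is 30.1 kcal/mol above the minimum at the reactant end of the path, with O8-C10 at 2.48 Å (bond order 0.07), C10-C7 at 2.71 Å (0.04). The point at 98% of that stretch is not the path's end: its energy stands 7.1 kcal/mol above the minimum at the product end of the path. The step carries a 23.0 kcal/mol reaction energy in electronic energy between the minima at the two ends of the path at B3LYP-D3(BJ)/def2-SVP in the gas phase.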